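`C1CC1[N+:6](=[CH2:1])[O-:4].COC(=O)CC[C:8]#[CH:9]`

In both reactions the same nitrone, `C1CC1[N+:6](=[CH2:1])[O-:4]`, adds across the triple bond of a terminal alkyne. Its methylene end C1 meets the terminal alkyne carbon C9, and its oxygen O4 meets the inner alkyne carbon C8. Two bonds form, C1-C9 and O4-C8, while C1-N6 drops to a single bond and C8-C9 to a double bond, and N6 ends up in a new five-membered ring with C1, C9, C8 and O4. The (methoxycarbonyl)methyl member runs as `C1CC1[N+:6](=[CH2:1])[O-:4].COC(=O)CC[C:8]#[CH:9]>>COC(=O)CC[C:8]1=[CH:9][CH2:1][N:6](C2CC2)[O:4]1`. The alkynes differ in one group. C8 carries a methylene carbon in both; on that methylene stands a (methoxycarbonyl)methyl group in `COC(=O)CC[C:8]#[CH:9]` and a dimethylcarbamoyl group in `CN(C)C(=O)C[C:8]#[CH:9]`. The changed group sits not on a reacting atom but on a neighbour of one: the methylene lies between it and C8. Does a change at this distance reach the barrier at all? If it does, does it show at O4-C8, the bond at the carbon that carries the chain, or at C1-C9, at the other alkyne carbon? And where does the step end in each case? Unless something else is named, barriers are counted from the separated molecules and given in electronic energy, in the gas phase, at ωB97M-V/def2-TZVP//B3LYP-D3(BJ)/def2-SVP. In the calculation, going from the (methoxycarbonyl)methyl member to the dimethylcarbamoyl member lowers the barrier in electronic energy above the separated molecules at ωB97M-V/def2-TZVP//B3LYP-D3(BJ)/def2-SVP in the gas phase by 1.1 kcal/mol, from 12.6 kcal/mol to 11.5 kcal/mol. Now the transition states. By bond order is meant the Wiberg bond order in the IAO basis, at B3LYP-D3(BJ)/def2-SVP. The transition state is early in both members. The chain stands on C8, and the bond to look at next is O4-C8. The optimised structures have C1-C9 at 2.08 Å and O4-C8 at 2.21 Å at the transition state of the (methoxycarbonyl)methyl member, and C1-C9 at 2.12 Å and O4-C8 at 2.21 Å at the transition state of the dimethylcarbamoyl member. Across the pair, the two members are about the same in the O4-C8 distance, the share of its change in bond order that C1-C9 has made and the share of its change in bond order that O4-C8 has made, all at the transition state. C1-C9 is the bond that remains, at the alkyne terminus: C1-C9 at the transition state of the (methoxycarbonyl)methyl member, 2.08 Å, is shorter than that bond at the transition state of the dimethylcarbamoyl member, 2.12 Å. The step ends in the drawn products `COC(=O)CC[C:8]1=[CH:9][CH2:1][N:6](C2CC2)[O:4]1` and `CN(C)C(=O)C[C:8]1=[CH:9][CH2:1][N:6](C2CC2)[O:4]1`, each with its chain on C8 of the new ring. For the energy of the whole step, the reaction energy in electronic energy between the separate, relaxed molecules of the two sides at ωB97M-V/def2-TZVP//B3LYP-D3(BJ)/def2-SVP in the gas phase for the (methoxycarbonyl)methyl member, -52.7 kcal/mol, and that for the dimethylcarbamoyl member, -52.9 kcal/mol, are about the same. Another pair of barriers stands beside the first. The barrier in electronic energy above the separated molecules at B3LYP-D3(BJ)/def2-SVP in the gas phase for the dimethylcarbamoyl member, 5.2 kcal/mol, is lower than that for the (methoxycarbonyl)methyl member, 6.3 kcal/mol.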